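`Fc1ccc([C:9]#[N+:8][O-:2])cc1.FC(F)(F)[C:1]#[CH:5]>>Fc1ccc(-[c:9]2[n:8][o:2][cH:5][c:1]2C(F)(F)F)cc1`

`Fc1ccc([C:9]#[N+:8][O-:2])cc1.C[C:1]#[CH:5]>>C[c:1]1[c:9](-c2ccc(F)cc2)[n:8][o:2][cH:5]1`

Each of the two reactions drawn here, read from left to right, is a 1,3-dipolar cycloaddition of a nitrile oxide to an alkyne.

The single change between the two drawings is the group on C1 of the alkyne: the trifluoromethyl member carries a trifluoromethyl group there, the methyl member a methyl group. The nitrile oxide is the same molecule in both. It is a chain of three atoms, C9, N8 and O2, with C9 triply bonded to N8, a formal positive charge on N8 and a formal negative charge on O2. C9 bears a benzene ring with a fluorine atom para to it. The alkyne is trifluoropropyne in the trifluoromethyl member and propyne in the methyl member; in each, C1 is triply bonded to C5, and C5 is a terminal carbon with one hydrogen. Two bonds form in both members: C9-C1 joins the carbon end of the nitrile oxide to the substituted alkyne carbon, and O2-C5 joins its oxygen to the terminal alkyne carbon. Nothing breaks away: every atom of the two reactants stays in the product. The changed group therefore stands directly on an atom that takes a new bond. Each product is an isoxazole, a ring of five atoms running O2, N8, C9, C1, C5. C1-C5 and C9-N8, triple in the reactants, end as bonds of that ring, and N8-O2 stays in it. The fluorophenyl ring is on C9, the group that differs is on C1, and a hydrogen is on C5.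

The level B3LYP-D3(BJ)/def2-SVP and the gas phase apply to every barrier here; both kinds of energy rest on the geometries computed at B3LYP-D3(BJ)/def2-SVP, and the harmonic frequencies are computed there too; gaps of 1.0 kcal/mol or less are left uncalled; either member's barrier starts from the separated molecules; the free energies are for 298.15 K, each molecule taken as an ideal gas at 1 atm; from two separated molecules a barrier in free energy also counts the free motion that is lost when the two move as one at the saddle point, which the electronic energy leaves out.

In electronic energy one finds a barrier of 6.7 kcal/mol for the trifluoromethyl member and of 13.0 kcal/mol for the methyl member: the trifluoromethyl member has the lower barrier, by 6.3 kcal/mol.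

For the trifluoromethyl member the barrier in free energy is 18.3 kcal/mol, for the methyl member it is 23.9 kcal/mol, a gap of 5.6 kcal/mol with the trifluoromethyl member as the lower.

Between electronic energy and free energy the two barriers move by +11.6 kcal/mol (the trifluoromethyl member) and +10.9 kcal/mol (the methyl member); the gap between the two, counted as the methyl member's barrier less the trifluoromethyl member's, changes from +6.3 kcal/mol to +5.6 kcal/mol, by 0.7 kcal/mol.

Over 182 counted pairs, made of 139 reactions of this class, a barrier's move has a median size of 12.2 kcal/mol, a gap's move one of 0.6 kcal/mol, and eight of ten gaps move by no more than 1.2 kcal/mol; 99 of the pairs have a gap that is called in electronic energy: in free energy the order is kept in 81 of these, turned round in 1 and too close to call in 17; this pair is among those counted.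

With a further pair of the class in view, what the gap is in electronic energy serves as the estimate in free energy, and eight of ten stay within 1.2 kcal/mol of that; a single barrier is another matter: its median move, 12.2 kcal/mol, is at least twice the gap's, 0.6 kcal/mol; these numbers are on the change of the kind of energy alone, not on how true the harmonic treatment is.

The gap of this pair moves by 0.7 kcal/mol, which lies within the 1.2 kcal/mol that covers eight cases of ten; the order of the two holds, with the trifluoromethyl member the lower in electronic energy as in free energy.

How often such an estimate holds was counted on some computed cases of the class; for further cases it may hold less often.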